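`c1cc(CN2CCC3([CH2:7][N:4]([CH2:3]CO3)[C:1]([c:5]3[n:6]c(C(C)C)sc3)=[O:2])CC2)ccc1Cl`

Every bond survives the step: the thiazole stays on C1, the spiro ring system stays on N4, and the chlorobenzyl group stays on the far ring nitrogen. Start and end share one drawing: `c1cc(CN2CCC3([CH2:7][N:4]([CH2:3]CO3)[C:1]([c:5]3[n:6]c(C(C)C)sc3)=[O:2])CC2)ccc1Cl`. The moving part is C1-N4, which joins the carbonyl to the ring nitrogen. The motion is a rotation around the bond from carbon to nitrogen of a tertiary amide. The exam asks for the cost of this turn, estimated from the drawing and then tested by calculation. Both energies and geometries were computed with a neural network potential named OrbMol v2.

The forecaster read C1-N4 as partly double, held by donation from the nitrogen lone pair into the carbonyl, and took the barrier to be chiefly the price of losing that overlap as N4 turned pyramidal at the saddle. Starting from a plain dialkyl amide, the forecaster looked for discounts. The thiazole on C1 competed with N4 for the carbonyl, and the ring oxygen two bonds from C3 made N4 a slightly weaker donor. The start also seemed strained, with C7, beside the bulky spiro centre, on the thiazole side and the less hindered C3 facing O2. Working the other way, N6 could hold the carbonyl in the plane of the thiazole, with O2 turned away from it. At the saddle, the forecaster thought, the lone pair on N4 would point clear of O2 and N6, while the carbonyl conjugated more fully with the thiazole. The forecaster therefore settled on a barrier below that of the plain amide and on a stretch of the axis to single-bond length.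

Barriers start from the starting form, in gas-phase electronic energy, unless said otherwise. The calculated path crosses a saddle point 15.7 kcal/mol above the start in electronic energy. The path was followed from a single starting conformer. Adding thermal terms gives a barrier of 14.8 kcal/mol in free energy at 298 K, low modes after Grimme. The guess for the barrier in electronic energy, 14.5 kcal/mol, lay 1.2 kcal/mol too low. The end lies at 0.6 kcal/mol in electronic energy against the start, which counts as level. The free energy of the step at 298 K comes to 0.5 kcal/mol. The potential mimics ωB97M-V with def2-TZVPD.

In the form it leaves C3 stands on the side of O2, and in the form it reaches C7 does. The torsion O2-C1-N4-C3 goes from about 5° through 63° at the transition state to about 175°. In the form it leaves the dihedral angle O2-C1-N4-C7 is about -160°, at the transition state -61°, in the form it reaches about -15°. At the saddle point C3 and C7 straddle the carbonyl plane and lean toward O2. C1-N4 moves from 1.36 Å through 1.43 Å at the saddle to 1.36 Å. The guess of 1.45 Å for the axis at the transition state came out 0.02 Å too long. The sum of the three bond angles at N4 reads about 335° in the transition structure, against 358° in the form it leaves and 360° in the form it reaches. In the form it leaves C1-O2 is 1.22 Å, at the transition state 1.21 Å, in the form it reaches 1.22 Å. C1-C5 passes from 1.50 Å in the form it leaves to 1.49 Å in the transition structure and to 1.50 Å in the form it reaches. A turn about C5-C1 comes with the motion. In the form it leaves the twist about C5-C1 (zero when flat) is about 30°, at the transition state about 0°, in the form it reaches about 40°. Only one of the two ways over the top was computed.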